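How high is the barrier when one aromatic ring has to swing past its neighbour? Before you reach for any figure, turn to the drawings. Take `C(C)N(c1n2n[c:8]([c:3](-[c:2]3[cH:4]nc(c[c:10]3[CH3:7])N(C)C)[c:5]2[n:9]c(n1)C)[CH3:6])CC`, case A, and beside it `[c:13]1([CH3:14])cc(/C=C2/C(N(C)/C(S2)=N/C)=O)[c:16]([CH3:18])[n:11]1-[c:17]1[cH:12]ccc2[c:20]1[cH:15]ccc2`, case B. Each shows the passage of two joined aromatic rings through a common plane. You find the same layout at both axes: a five-membered ring at one end, a six-membered ring at the other, and four atoms flanking the bond. Behind the energies and geometries stands OrbMol v2, a neural network potential. What differs at the moving part? In case A, the axis C3-C2 joins carbon to carbon; its five-membered ring shares a bond with a six-membered ring holding three nitrogens, and its partner is a six-membered ring with one nitrogen. In case B, the axis N11-C17 runs from the nitrogen of a five-membered ring to carbon, and here the six-membered end is the ring fused to a second six-membered ring. Further out, case A carries a diethylamino group and a dimethylamino group, while case B carries a five-membered ring with sulfur, joined to its nitrogen ring through a carbon chain with a double bond. The molecules differ in more than the groups next to the axis.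

Start with case A: which atoms flank its axis? Around C3-C2 of case A, C10 bears a methyl group, C4 bears a hydrogen, C5 belongs to a fused ring and C8 bears a methyl group. And who meets whom as the rings pass? At the top C5 of case A faces C4 and C8 faces C10. How far must the rings turn? The angle between the two ring planes of case A is about 60° at the outset, 0° at the top and about 60° at the finish. At the top the dihedral angle C5-C3-C2-C10 of case A comes to 180°. Where do the atoms meet? On the edge where C5 of case A faces C4, the closest contact at the top is N9···H4 at 2.02 Å. Where C8 of case A passes C10, H6···H7 closes to 1.99 Å at the top. What gives way in the frame? The angle C8-C3-C2 of case A reads 135° at the top, against 129° at the outset and 129° at the finish. C3-C2 of case A moves from 1.47 Å through 1.50 Å at the top to 1.47 Å.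

Now put the same questions to case B. Of the four atoms beside the axis of case B, C13 bears a methyl group, C16 bears a methyl group, C20 belongs to a fused ring and C12 bears a hydrogen. In the flat form of case B C13 lines up with C12, and C16 with C20. The angle between the two ring planes of case B reads 17° at the top, against about 85° at the outset and about 85° at the finish. The dihedral angle C13-N11-C17-C20 of case B is 167° at the top. Where C13 of case B passes C12, the nearest approach is H14···H12 at 1.91 Å. At the top, where C16 of case B meets C20, H18···H15 is down to 1.89 Å. The angle C13-N11-C17 of case B is 125° at the outset, 120° at the top and 125° at the finish. N11-C17 of case B reads 1.44 Å at the top, against 1.43 Å at the outset and 1.43 Å at the finish. The potential mimics ωB97M-V with def2-TZVPD. Now you can return to the opening question. Counting starts at the starting minimum, in gas-phase electronic energy. The calculation gives a barrier of 13.3 kcal/mol for case A and a climb of 37.4 kcal/mol to the saddle point for case B. A single starting conformer stands behind each barrier. The end minus the start of case A comes to 0.0 kcal/mol, and the two count as level. The end of case B lies at 0.0 kcal/mol against the start, which counts as level. One saddle point was located in each molecule, and others may exist. Put the two climbs side by side. Case A passes over a barrier 24.1 kcal/mol lower than that of case B.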